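Look at the methoxy member as drawn, `CO[C:4]1=[CH:7][CH2:12][CH2:13][CH:11]=[C:3]1C.[CH:9]#[CH:10]>>CO[c:4]1[cH:7][cH:12][cH:13][cH:11][c:3]1C.[CH2:9]=[CH2:10]`, and ask what sits on the reacting atoms. C12 and C13 carry no group at all: each bears two hydrogens, and H12 on C12 and H13 on C13 are the ones that move. C9 and C10, the carbons of the partner `C#C`, bear one hydrogen each. The neighbours of C12 and C13 in the ring, C7 and C11, are plain ring carbons with one hydrogen apiece. The substituents stand one atom further out: the methoxy group on C4, with C7 between C4 and C12, and a methyl group on C3, with C11 between C3 and C13.

What must happen can be read off both sides of the arrow. Two bonds form, H12-C9 and H13-C10, and two break, H12-C12 and C13-H13. The triple bond C9-C10 becomes the double bond of `C=C`, C12-C13 gains double-bond character, and the six-membered ring ends as the ring of `CO[c:4]1[cH:7][cH:12][cH:13][cH:11][c:3]1C`. All four members share this change, and all four keep the methyl group on C3.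

Only the group on C4 differs. Beside the methoxy member stand the acetoxymethyl member, `CC(=O)OC[C:4]1=[CH:7][CH2:12][CH2:13][CH:11]=[C:3]1C`, the ethoxy member, `CCO[C:4]1=[CH:7][CH2:12][CH2:13][CH:11]=[C:3]1C`, and the propyl member, `CCC[C:4]1=[CH:7][CH2:12][CH2:13][CH:11]=[C:3]1C`. The drawings sort them into two pairs. In the methoxy and ethoxy members an oxygen is attached directly to C4. In the acetoxymethyl and propyl members a carbon is attached to C4, and the acetoxymethyl group has its ester oxygen one carbon further out. In no member does the group touch a moving hydrogen.

That is as much as a drawing can tell, and it gives no height. Do the two pairs differ in their barriers? Do the two members with oxygen on C4 stand side by side? Any answer has to rest on stated terms: energies are given in electronic energy at ωB97M-V/def2-TZVP//B3LYP-D3(BJ)/def2-SVP in the gas phase and a barrier is counted from the separated molecules, unless something else is named. For the four groups the barriers stand in rising order of the barrier in electronic energy above the separated molecules at ωB97M-V/def2-TZVP//B3LYP-D3(BJ)/def2-SVP in the gas phase: the acetoxymethyl member, 34.0 kcal/mol, and the propyl member, 34.3 kcal/mol, and the methoxy member, 34.5 kcal/mol, about the same; the ethoxy member, 35.9 kcal/mol. The series spans a range of 1.9 kcal/mol between the lowest and the highest value of the barrier in electronic energy above the separated molecules at ωB97M-V/def2-TZVP//B3LYP-D3(BJ)/def2-SVP in the gas phase in the series.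

A sceptic now wants to know what else changes from member to member, taking one quantity at a time. What about the energy of the whole reaction, from both reactants to both products? That quantity runs in rising order of the reaction energy in electronic energy between the separate, relaxed molecules of the two sides at ωB97M-V/def2-TZVP//B3LYP-D3(BJ)/def2-SVP in the gas phase: the propyl member, -49.6 kcal/mol, and the acetoxymethyl member, -49.5 kcal/mol, and the ethoxy member, -49.0 kcal/mol, and the methoxy member, -48.9 kcal/mol, about the same.

Next comes the transition state itself, where the question is how the four changing bonds stand against one another. That needs a definition: the bond orders are of Wiberg's kind, in the IAO basis and the charges are IAO charges, at B3LYP-D3(BJ)/def2-SVP. As for the place of the saddle point on the path, the transition state is early in all four members.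

Are the two hydrogens moving evenly in each member? Take the pair with oxygen on C4. At the transition state of the methoxy member, H12-C9 and H13-C10 are about equally far along, and H12-C12 and C13-H13 are about equally far along at the transition state of the methoxy member. At the transition state of the ethoxy member, H12-C9 and H13-C10 are about equally far along, and H12-C12 and C13-H13 are about equally far along at the transition state of the ethoxy member. Then the pair with carbon on C4. At the transition state of the acetoxymethyl member, H12-C9, H13-C10, H12-C12 and C13-H13 are about equally far along, and H12-C9, H13-C10, H12-C12 and C13-H13 are about equally far along at the transition state of the propyl member.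

A verdict of that kind still leaves the actual figures open. How far has a breaking bond travelled? Take H12-C12, on the carbon joined to C7. H12-C12 has covered 36% of the way to its product bond order at the transition state of the methoxy member, and H12-C12 has covered 35% of the way to its product bond order at the transition state of the acetoxymethyl member. Likewise, H12-C12 has covered 36% of the way to its product bond order at the transition state of the ethoxy member, and H12-C12 has covered 35% of the way to its product bond order at the transition state of the propyl member.

Bond orders are one measure, and distances are another. Where does H13 stand on its way from C13 to C10? The optimised structures have 1.52 Å for H13-C10 and 1.25 Å for C13-H13 at the transition state of the methoxy member and 1.51 Å for H13-C10 and 1.25 Å for C13-H13 at the transition state of the acetoxymethyl member. The other two have 1.52 Å for H13-C10 and 1.25 Å for C13-H13 at the transition state of the ethoxy member and 1.52 Å for H13-C10 and 1.25 Å for C13-H13 at the transition state of the propyl member.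

One quantity remains to be asked for: what charge does the ring carbon joined to C7 bear in each member? The calculation assigns -0.19 e on C12 at the transition state of the methoxy member and -0.20 e on C12 at the transition state of the acetoxymethyl member. For the remaining pair it has -0.19 e on C12 at the transition state of the ethoxy member and -0.20 e on C12 at the transition state of the propyl member.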